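`OC/[CH:1]=[CH:2]/[O:4][CH2:7][CH:9]=[CH2:5]`

Let us draw the ring in which the bonds change: C1, C2, O4, C7, C9 and C5. At the saddle point these six reacting atoms close into a ring, and its shape is a boat. The starting material is `OC/[CH:1]=[CH:2]/[O:4][CH2:7][CH:9]=[CH2:5]`, an ether whose oxygen O4 joins a vinyl carbon C2 on one side and an allyl carbon C7 on the other, with a hydroxymethyl group hanging on C1. We read the changes straight off the drawing. C1-C5 forms. O4-C7 breaks. C2-O4 rises to a double bond, and so we end with an aldehyde. C7-C9 rises to a double bond. C1-C2 drops to a single bond, and C9-C5 drops to a single bond. The product is `OC[C@H:1]([CH2:5][CH:9]=[CH2:7])[CH:2]=[O:4]`, where C1 has become a stereocentre carrying the hydroxymethyl group, the aldehyde carbon and the new allyl chain.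

Now we want energies, and we fix our convention: unless something else is named, an energy here is an electronic energy at B3LYP-D3(BJ)/def2-SVP in the gas phase, and a barrier is counted from the reactant at its lowest located minimum. The saddle point and the minima on both sides were optimised there, and every other level is a single point on those structures.

How high is the barrier at the geometry's own level, and what does each of the other levels make of it? For the whole set of levels, with the saddle point and the minima on both sides kept as optimised at B3LYP-D3(BJ)/def2-SVP, the barrier in electronic energy above the reactant at its lowest located minimum in the gas phase comes to 31.3 kcal/mol at B3LYP-D3(BJ)/def2-SVP, 34.8 kcal/mol at B3LYP/def2-SVP, 39.2 kcal/mol at M06-2X/6-31G(d), 34.8 kcal/mol at PBE0-D3(BJ)/def2-SVP, 38.6 kcal/mol at ωB97M-V/def2-TZVP and 38.6 kcal/mol at ωB97X-D/def2-TZVP.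

What does the step release? At the geometry's own level we write down a -19.6 kcal/mol reaction energy in electronic energy between the separate, relaxed molecules of the two sides at B3LYP-D3(BJ)/def2-SVP in the gas phase. Beside it on the board goes a -17.3 kcal/mol reaction energy in electronic energy between the separate, relaxed molecules of the two sides at B3LYP/def2-SVP//B3LYP-D3(BJ)/def2-SVP in the gas phase. The next entry is a -19.1 kcal/mol reaction energy in electronic energy between the separate, relaxed molecules of the two sides at M06-2X/6-31G(d)//B3LYP-D3(BJ)/def2-SVP in the gas phase. Then comes a -20.6 kcal/mol reaction energy in electronic energy between the separate, relaxed molecules of the two sides at PBE0-D3(BJ)/def2-SVP//B3LYP-D3(BJ)/def2-SVP in the gas phase. For the two triple-zeta levels we note a -18.7 kcal/mol reaction energy in electronic energy between the separate, relaxed molecules of the two sides at ωB97M-V/def2-TZVP//B3LYP-D3(BJ)/def2-SVP in the gas phase and a -18.8 kcal/mol reaction energy in electronic energy between the separate, relaxed molecules of the two sides at ωB97X-D/def2-TZVP//B3LYP-D3(BJ)/def2-SVP in the gas phase.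

Now the shifts of the barrier against the geometry's own level, in the same order. In electronic energy in the gas phase, the change from B3LYP-D3(BJ)/def2-SVP to B3LYP/def2-SVP//B3LYP-D3(BJ)/def2-SVP raises the barrier, counted from the reactant at its lowest located minimum, by 3.5 kcal/mol. In electronic energy in the gas phase, the change from B3LYP-D3(BJ)/def2-SVP to M06-2X/6-31G(d)//B3LYP-D3(BJ)/def2-SVP raises the barrier, counted from the reactant at its lowest located minimum, by 7.9 kcal/mol. In electronic energy in the gas phase, the change from B3LYP-D3(BJ)/def2-SVP to PBE0-D3(BJ)/def2-SVP//B3LYP-D3(BJ)/def2-SVP raises the barrier, counted from the reactant at its lowest located minimum, by 3.5 kcal/mol. In electronic energy in the gas phase, the change from B3LYP-D3(BJ)/def2-SVP to ωB97M-V/def2-TZVP//B3LYP-D3(BJ)/def2-SVP raises the barrier, counted from the reactant at its lowest located minimum, by 7.3 kcal/mol. In electronic energy in the gas phase, the change from B3LYP-D3(BJ)/def2-SVP to ωB97X-D/def2-TZVP//B3LYP-D3(BJ)/def2-SVP raises the barrier, counted from the reactant at its lowest located minimum, by 7.3 kcal/mol.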